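Pair to keep straight. The isopropyl member as drawn: `[CH:7]#[N+:3][NH-:2].CC(C)N(C)[C:5]#[N:4]>>CC(C)N(C)[c:5]1[nH:2][n:3][cH:7][n:4]1`. The ethyl member as drawn: `[CH:7]#[N+:3][NH-:2].CCN(C)[C:5]#[N:4]>>CCN(C)[c:5]1[nH:2][n:3][cH:7][n:4]1`. Taken from left to right as drawn, each of the two reactions is a 1,3-dipolar cycloaddition of a nitrile imine to a cyano group.

Same in both: the left-hand side holds the nitrile imine `[CH:7]#[N+:3][NH-:2]`, and the reacting atoms are the same, C7, N3 and N2 in that molecule, C5 and N4 in the cyano group of the other one. That other molecule is `CC(C)N(C)[C:5]#[N:4]` in the isopropyl member and `CCN(C)[C:5]#[N:4]` in the ethyl member. Each right-hand side is one molecule, `CC(C)N(C)[c:5]1[n:4][cH:7][n:3][nH:2]1` for the isopropyl member and `CCN(C)[c:5]1[n:4][cH:7][n:3][nH:2]1` for the ethyl member, with a five-membered ring running C5, N2, N3, C7, N4 and back to C5. Two bonds are new on the right-hand side: C7-N4 and N2-C5. No bond breaks as drawn. C7-N3 and N4-C5 are triple on the left-hand side and are ring bonds, no longer triple, on the right-hand side. The formal charges on N3 and N2 are gone. The one changed group is isopropyl in the isopropyl member and ethyl in the ethyl member. On both sides it sits on the amine nitrogen bonded to C5. That nitrogen stands next to C5, and the changed group is on no atom whose bonds change and next to none, with the nitrogen between it and C5.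

One definition serves both members: right-hand side less left-hand side, taken between the separate, relaxed molecules of the two sides; gas phase and electronic energy are common to the four reaction energies; reaction energies are ranked with their signs, the more negative being the lower, and not ranked at 1.0 kcal/mol or less apart; the same structures, those optimised at B3LYP-D3(BJ)/def2-SVP, are used at both levels. At B3LYP-D3(BJ)/def2-SVP the reaction energy of the isopropyl member is -84.9 kcal/mol and that of the ethyl member -86.2 kcal/mol; the two differ by 1.3 kcal/mol, with the ethyl member the lower. At ωB97M-V/def2-TZVP, -86.8 kcal/mol is computed as the reaction energy of the isopropyl member, -88.4 kcal/mol as that of the ethyl member; the difference comes to 1.6 kcal/mol, and the lower value belongs to the ethyl member. On paper, the ethyl member's reaction forwards and the isopropyl member's backwards add up to an exchange, whose energy is the ethyl member's reaction energy less the isopropyl member's. Between B3LYP-D3(BJ)/def2-SVP and ωB97M-V/def2-TZVP the shifts in reaction energy are -1.9 kcal/mol for the isopropyl member, -2.2 kcal/mol for the ethyl member; the difference was -1.3 kcal/mol and becomes -1.6 kcal/mol: a change of 0.3 kcal/mol. Within the class (30 counted pairs from 34 reactions), 0.6 kcal/mol is the median size of a difference's change, 2.0 kcal/mol that of a reaction energy's shift; in eight pairs out of ten the change is 1.1 kcal/mol or less; a lower member is named at B3LYP-D3(BJ)/def2-SVP in 20 pairs; at ωB97M-V/def2-TZVP that member stays lower in 20, gives way in none, and the call is too close in none; this pair is one of the pairs counted for the class. On a further pair from this class, take the difference at ωB97M-V/def2-TZVP to be its value at B3LYP-D3(BJ)/def2-SVP: within 1.1 kcal/mol of that value eight times out of ten; the lower member stays the lower in 20 of 20 pairs that can be ranked; for a single reaction energy the median shift is 2.0 kcal/mol: at least twice a difference's 0.6 kcal/mol; whether either level is right in itself, these counts do not say. This pair: a change of 0.3 kcal/mol in the difference, within the 1.1 kcal/mol that covers eight pairs in ten; and the ethyl member keeps the lower reaction energy from B3LYP-D3(BJ)/def2-SVP to ωB97M-V/def2-TZVP.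

How often such an estimate holds was counted on some computed cases of the class; for further cases it may hold less often.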